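`[H]/[N:8]=[CH:9]/[CH:7](C)[CH2:3][CH:6](C)N`

The ring of atoms in which the bonds change has six members at the saddle point of this step: H6, N8, C9, C7, C3 and C6. The reaction as drawn is `[H]/[N:8]=[CH:9]/[CH:7](C)[CH2:3][CH:6](C)N>>C/[CH:7]=[CH:9]\[NH2:8].C[C:6](N)=[CH2:3]`.

What changes in this step is this: a hydrogen-nitrogen bond forms, a carbon-carbon bond breaks, a carbon-hydrogen bond breaks, two carbon-carbon single bonds become double bonds and a carbon-nitrogen double bond becomes a single bond; the class of this step holds steps that start from one molecule, taken from a public data set and computed anew, that share one pattern of such changes with it. For the class it counts which bonds change and which of them share an atom, nothing else in the molecule; no member has more than 9 non-hydrogen atoms.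

What is the starting molecule? `[H]/[N:8]=[CH:9]/[CH:7](C)[CH2:3][CH:6](C)N` is one open chain. At one end, N8 carries a hydrogen and a double bond to C9, and C9 carries a hydrogen and a single bond to C7. C7 bears a methyl group and a hydrogen, and it is joined to the methylene carbon C3. C3 is joined to C6, which bears a methyl group, an amino group and H6.

Which bonds change between these atoms? C6-H6 breaks and N8-H6 forms. C3-C7 breaks, and the chain is cut into two molecules. C6-C3 rises to a double bond, C9-C7 rises to a double bond, and N8-C9 drops to a single bond.

What is new in the products? `C/[CH:7]=[CH:9]\[NH2:8]` has C9-C7 as its double bond, with the methyl group on C7 and an amino group, N8 with the former H6, on C9. `[CH2:3]=[C:6](C)N` has C6-C3 as its double bond, with C3 as a methylene end and the methyl and amino groups on C6.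

Both barriers count from the minimum at the reactant end of the path, at B3LYP-D3(BJ)/def2-SVP in the gas phase, with geometries and harmonic frequencies of that level; in this class one molecule passes through the saddle point. The zero-point energy is the vibrational energy left at absolute zero; the saddle point's share less the starting point's is added to the electronic barrier. -4.2 kcal/mol: that is the correction of this step, whose barrier is 51.8 kcal/mol in electronic energy and 47.6 kcal/mol with zero-point energy. 33 steps of the class are counted: their median correction is -4.7 kcal/mol, and four of five run from -5.4 kcal/mol to -3.7 kcal/mol; this step's correction lies inside that range. Taking 4.7 kcal/mol off the electronic barrier of each of these steps gave the one with zero-point energy to within 1.0 kcal/mol in at least four cases in five: the margin to keep. 51.8 kcal/mol less 4.7 kcal/mol leaves 47.1 kcal/mol; computed: 47.6 kcal/mol; the gap, 0.5 kcal/mol, lies inside the margin. This step's electronic barrier is better taken from ωB97M-V/def2-TZVP, which on the same geometries gives 59.1 kcal/mol.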